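`O=c1o[cH:5][cH:9][cH:3][cH:7]1.[CH:4]#[CH:8]>>O=C1O[C@H:5]2[CH:9]=[CH:3][C@@H:7]1[CH:4]=[CH:8]2`

`O=c1o[cH:5][cH:9][cH:3][cH:7]1.CC(C)(C)[C:8]#[CH:4]>>CC(C)(C)[C:8]1=[CH:4][C@H:7]2C(=O)O[C@@H:5]1[CH:9]=[CH:3]2`

Taken from left to right as drawn, each of the two reactions is a Diels-Alder reaction of a 2-pyrone with an alkyne.

The hydrogen member and the tert-butyl member have the same pyrone on the left-hand side, a ring that holds a ring oxygen and a carbonyl carbon. The other ring atoms run C5, C9, C3, C7, with C5 bonded to the ring oxygen and C7 to the carbonyl carbon. Beside it stands an alkyne with the triple bond C4-C8, and C4 bears a hydrogen in both members. The right-hand side of each reaction is one bicyclic molecule. Two bonds form, the same in both members: C7-C4 and C5-C8. No bond is lost outright. C4-C8 is a double bond on the right-hand side. With the pyrone ring drawn in alternating bonds, C7-C3 drops to a single bond, C9-C5 drops to a single bond, and C3-C9 rises to a double bond. The one group that is changed stands on C8: a hydrogen in the hydrogen member, a tert-butyl group in the tert-butyl member. C8 is an atom whose bonds change, so the group sits directly on such an atom on each side: at one end of the triple bond on the left-hand side, and on the ring carbon bonded to C5 and doubly bonded to C4 on the right-hand side.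

What is compared throughout is the reaction energy at B3LYP-D3(BJ)/def2-SVP in the gas phase; the same structures, optimised at B3LYP-D3(BJ)/def2-SVP, are used for both kinds of energy, and the harmonic frequencies come from that level; for both members the reaction energy is taken between the separate, relaxed molecules of the two sides, right-hand side less left-hand side; lower means further towards the negative; at 1.0 kcal/mol or less apart, two reaction energies are too close to call; the conditions behind a free energy are an ideal gas at 1 atm for each molecule, and 298.15 K; a product that is one molecule has less free motion than the two reactants had, and only the free energy counts that loss of entropy. The hydrogen member's reaction energy in electronic energy amounts to -37.4 kcal/mol, the tert-butyl member's to -36.6 kcal/mol: too close to call, the difference being 0.8 kcal/mol. The hydrogen member has a reaction energy of -21.4 kcal/mol in free energy, the tert-butyl member one of -18.9 kcal/mol; the hydrogen member's reaction energy is the lower of the two, by 2.5 kcal/mol. The tert-butyl member's reaction energy less the hydrogen member's equals the energy of an exchange on paper, in which the tert-butyl member's reaction runs forwards and the hydrogen member's backwards. The hydrogen member's reaction energy shifts by +16.0 kcal/mol between electronic energy and free energy; the tert-butyl member's shifts by +17.7 kcal/mol; the difference was +0.8 kcal/mol and becomes +2.5 kcal/mol: a change of 1.7 kcal/mol. For 533 counted pairs from 315 reactions of the class, this change of the kind of energy shifts a reaction energy by 17.9 kcal/mol and the difference within a pair by 0.6 kcal/mol, median sizes; in eight pairs out of ten the difference changes by at most 1.9 kcal/mol; 414 pairs can be ranked in electronic energy, and in free energy the ranking is unchanged in 359, reversed in 2 and lost, as too close, in 53; this pair is one of the pairs counted for the class. For a pair of the class that was not counted, the difference in electronic energy is kept as the estimate in free energy, with 1.9 kcal/mol either way covering eight cases out of ten; the lower member stays the lower in 359 of 414 pairs that can be ranked; one reaction energy alone shifts by 17.9 kcal/mol in the median, at least double the 0.6 kcal/mol of a difference; agreement between the two settings is counted; the accuracy of the harmonic treatment is a separate matter. This pair's own difference changes by 1.7 kcal/mol between the two settings, within the rule's 1.9 kcal/mol; no ranking can be given in electronic energy; in free energy the hydrogen member is the lower.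

How often such an estimate holds was counted on some computed cases of the class; for further cases it may hold less often.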